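Question: for the addition of `N#C[C:4]#[C:7]C#N` to `[CH2:1]=[CH:9][C:5](=[CH2:6])S(C)(=O)=O`, how high is the barrier, and how does the number depend on the level of theory at which it is evaluated?

Answer. At the saddle point the reacting atoms C1, C9, C5, C6, C7 and C4 form a ring of six atoms, and every bond that changes lies in this ring. The labelled reaction is `CS(=O)(=O)[C:5]([CH:9]=[CH2:1])=[CH2:6].N#C[C:4]#[C:7]C#N>>CS(=O)(=O)[C:5]1=[CH:9][CH2:1][C:4](C#N)=[C:7](C#N)[CH2:6]1`. The chain C1, C9, C5, C6 belongs to the sulfone, with the methylsulfonyl group on C5. C4 and C7 are the two carbons of the triple bond, and each of them carries a cyano group. Two bonds form: C1-C4 is a new bond, and C6-C7 is a new bond. Inside the chain, C1-C9 drops to a single bond, C5-C6 drops to a single bond, and C9-C5 rises to a double bond. The triple bond between the two cyano-bearing carbons is drawn as a double bond in the product `CS(=O)(=O)C1=CCC(C#N)=C(C#N)C1`, a ring of six carbons as drawn.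

What does it cost to reach this saddle point from the two molecules, and what is set free on the way to the product? One convention comes ahead of the energies: barriers are counted from the separated molecules; unless something else is named they are given in electronic energy, in the gas phase, at B3LYP-D3(BJ)/def2-SVP. The saddle point and the minima on both sides were optimised at that level, and every other level is a single point on those geometries. For the geometry's own level the answer is a barrier of 11.7 kcal/mol in electronic energy above the separated molecules at B3LYP-D3(BJ)/def2-SVP in the gas phase. The product side enters with a -68.0 kcal/mol reaction energy in electronic energy between the separate, relaxed molecules of the two sides at B3LYP-D3(BJ)/def2-SVP in the gas phase.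

How does the number differ at the other levels? Take the other basis set to begin with: the result is a barrier of 12.6 kcal/mol in electronic energy above the separated molecules at B3LYP-D3(BJ)/def2-TZVP//B3LYP-D3(BJ)/def2-SVP in the gas phase. As for the shift, going from B3LYP-D3(BJ)/def2-SVP to B3LYP-D3(BJ)/def2-TZVP//B3LYP-D3(BJ)/def2-SVP, in electronic energy in the gas phase, moves the barrier, counted from the separated molecules, by 1.0 kcal/mol, which counts as about the same. Next, on the basis set of the geometry, stands a barrier of 10.0 kcal/mol in electronic energy above the separated molecules at PBE0-D3(BJ)/def2-SVP//B3LYP-D3(BJ)/def2-SVP in the gas phase. Here going from B3LYP-D3(BJ)/def2-SVP to PBE0-D3(BJ)/def2-SVP//B3LYP-D3(BJ)/def2-SVP, in electronic energy in the gas phase, lowers the barrier, counted from the separated molecules, by 1.7 kcal/mol. Then comes a barrier of 16.0 kcal/mol in electronic energy above the separated molecules at M06-2X/def2-TZVP//B3LYP-D3(BJ)/def2-SVP in the gas phase. For this level, going from B3LYP-D3(BJ)/def2-SVP to M06-2X/def2-TZVP//B3LYP-D3(BJ)/def2-SVP, in electronic energy in the gas phase, raises the barrier, counted from the separated molecules, by 4.3 kcal/mol. One level remains, and it yields a barrier of 15.7 kcal/mol in electronic energy above the separated molecules at ωB97M-V/def2-TZVP//B3LYP-D3(BJ)/def2-SVP in the gas phase. In this case going from B3LYP-D3(BJ)/def2-SVP to ωB97M-V/def2-TZVP//B3LYP-D3(BJ)/def2-SVP, in electronic energy in the gas phase, raises the barrier, counted from the separated molecules, by 4.0 kcal/mol.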